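Bonds to make, read off `C[N-:8][N+:2]#[C:4]C(F)(F)F.C1COC([C:6]#[CH:5])O1>>C[n:8]1[n:2][c:4](C(F)(F)F)[cH:5][c:6]1C1OCCO1`: C4-C5 and N8-C6, with no bond drawn as breaking.

As drawn, from left to right, this step is a 1,3-dipolar cycloaddition of a nitrile imine to an alkyne.

The nitrile imine is `C[N-:8][N+:2]#[C:4]C(F)(F)F`. Its reacting chain runs N8, N2, C4. N8 carries the negative formal charge and a methyl group, N2 carries the positive formal charge and is triple-bonded to C4, and C4 holds a trifluoromethyl group. The alkyne is `[CH:5]#[C:6]C1OCCO1`, and it is a terminal one. C5 is the end carbon, with one hydrogen. C6 is the inner carbon, joined to a saturated five-membered dioxolane ring through the ring carbon between the two oxygens.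

What is new in `C[n:8]1[n:2][c:4](C(F)(F)F)[cH:5][c:6]1C1OCCO1` is a five-membered pyrazole ring made of N8, N2, C4, C5 and C6, and both formal charges are gone. Drawn with localized bonds, C4-N2 and C5-C6, triple bonds in the partners, are double bonds in the ring. The methyl-bearing N8 is now bonded to the dioxolane-bearing C6, so those two groups stand on neighbouring ring atoms. The trifluoromethyl-bearing C4 is now bonded to C5, the only ring carbon with a hydrogen. N2 now bears no substituent.

Counted from the complex of the two partners: electronic energies, gas phase, geometries from B3LYP-D3(BJ)/def2-SVP throughout.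

The barrier of this step: 6.9 kcal/mol at B3LYP-D3(BJ)/def2-SVP; 8.7 kcal/mol at B3LYP-D3(BJ)/def2-TZVP; the move, +1.8 kcal/mol.

Computed alike, 121 steps of its class show a median move of +0.8 kcal/mol; eight of ten are found in the span from 0.0 kcal/mol to +1.2 kcal/mol: this step lies over the upper end of that span.

The class's median added to the barrier at B3LYP-D3(BJ)/def2-SVP estimates the barrier at B3LYP-D3(BJ)/def2-TZVP for a next step computed alike, 0.8 kcal/mol being the allowance: of the steps counted, eight of ten or more bear that out.

The bare distance between this step's two barriers is 1.8 kcal/mol; the median puts the sum at 7.7 kcal/mol, a distance of 1.0 kcal/mol: outside the allowance.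

This step is itself among the 121 steps counted.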